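`O=[C:7]=[CH:6]Br.FC(F)(F)[CH:3]=[O:1]>>O=[C:7]1[C@@H:6](Br)[C@H:3](C(F)(F)F)[O:1]1`

`O=[C:7]=[CH:6]Br.C[CH:3]=[O:1]>>C[C@@H:3]1[C@@H:6](Br)[C:7](=O)[O:1]1`

As drawn, from left to right, either reaction is a [2+2] cycloaddition of a ketene with a carbonyl compound to a beta-lactone.

The single change between the two structures is the group on C3: a carbon bearing three fluorine atoms in the trifluoromethyl member, a carbon bearing three hydrogen atoms in the methyl member. In both members one molecule is bromoketene, a cumulated chain in which C7 carries a double bond to oxygen and a double bond to C6, while C6 carries bromine and hydrogen. The other molecule is an aldehyde: trifluoroacetaldehyde in the trifluoromethyl member, acetaldehyde in the methyl member. Its C3 is doubly bonded to O1 and carries hydrogen and the varied group. Two bonds form in each reaction: C6-C3 links the bromine-bearing ketene carbon to the aldehyde carbon, and C7-O1 links the central ketene carbon to the aldehyde oxygen. No bond breaks as drawn; C6-C7 drops to a single bond, and C3-O1 drops to a single bond. The varied group is attached directly to C3, an atom that gains a bond. Each product holds a four-membered ring of three carbon atoms and one oxygen atom. In that ring, C7 keeps its oxygen as a carbonyl group outside the ring, C6 bears bromine, and C3 bears the varied group.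

Every barrier below is an electronic energy in the gas phase; two barriers that lie 1.0 kcal/mol or less apart count as too close to call; one set of geometries, from B3LYP-D3(BJ)/def2-SVP, serves both levels; both members' barriers are counted from the separated molecules. For the trifluoromethyl member the barrier at B3LYP-D3(BJ)/def2-SVP is 13.3 kcal/mol, for the methyl member it is 13.8 kcal/mol; with 0.5 kcal/mol between the two, the barriers are too close to call. At ωB97M-V/def2-TZVP one finds a barrier of 16.8 kcal/mol for the trifluoromethyl member and of 18.3 kcal/mol for the methyl member; the trifluoromethyl member's is the lower by 1.5 kcal/mol. The trifluoromethyl member's barrier moves by +3.5 kcal/mol from B3LYP-D3(BJ)/def2-SVP to ωB97M-V/def2-TZVP, the methyl member's by +4.5 kcal/mol; the methyl member's barrier less the trifluoromethyl member's makes a gap of +0.5 kcal/mol before the change and of +1.5 kcal/mol after, a move of 1.0 kcal/mol. Among 461 counted pairs that 357 reactions of the class form, the sizes of the moves have these medians: 4.7 kcal/mol for a barrier, 0.7 kcal/mol for a gap; for eight of ten gaps the move is 1.5 kcal/mol or less; among the 338 pairs with a called gap at B3LYP-D3(BJ)/def2-SVP the order is the same at ωB97M-V/def2-TZVP for 306, the other way round for 4 and too close to call for 28; this pair is one of those counted. With a further pair of the class in view, the gap at ωB97M-V/def2-TZVP is usually found within 1.5 kcal/mol of the gap at B3LYP-D3(BJ)/def2-SVP; a barrier by itself moves by 4.7 kcal/mol in the median, at least twice as far as a gap (0.7 kcal/mol); none of these numbers says how accurate either level is. Worked on this pair: a move of 1.0 kcal/mol, within the 1.5 kcal/mol that eight of ten keep; at B3LYP-D3(BJ)/def2-SVP the two are too close to call; at ωB97M-V/def2-TZVP the trifluoromethyl member has the lower barrier.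

How often such an estimate holds was counted on some computed cases of the class; for further cases it may hold less often.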